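Let us start with what the two paths share, and that is nearly all of the drawing. The reactant is `CC(C)(C)/[CH:4]=[CH:5]/[O:8][CH2:6]/[CH:2]=[CH:3]\C`, an allyl vinyl ether: O8 links the vinyl carbon C5 to the methylene carbon C6. On the vinyl side C4 carries the tert-butyl group, and on the allyl side C3 carries a methyl group. The whole change, written once, is `CC(C)(C)/[CH:4]=[CH:5]/[O:8][CH2:6]/[CH:2]=[CH:3]\C>>CC(C)(C)[C@@H:4]([C@@H:3](C)[CH:2]=[CH2:6])[CH:5]=[O:8]`.

We walk round the reacting atoms. C4-C3 forms, joining the two outer carbons. O8-C6 breaks, and the ether link is gone. C5-O8 rises to a double bond and gives the aldehyde. C6-C2 rises to a double bond and gives the terminal vinyl group. C4-C5 drops to a single bond, and C2-C3 drops to a single bond. One bond forms, one bond breaks, and four bonds change their order. This list of bonds holds for both paths.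

In both paths the reacting atoms close a ring of six atoms at the transition state. Here is the fork: this ring has the chair shape on one path and the boat shape on the other. C4 and C3 both become stereocentres in the product. The chair path ends at `[CH2:6]=[CH:2][C@H:3](C)[C@@H:4]([CH:5]=[O:8])C(C)(C)C`, the boat path at `[CH2:6]=[CH:2][C@H:3](C)[C@H:4]([CH:5]=[O:8])C(C)(C)C`. In the two drawings C3 keeps the same configuration mark and C4 has the opposite one, so the two aldehydes are diastereomers.

Now we write our questions on the board. How far have the forming and the breaking bond come at each saddle point? Which of the two is further along? How evenly do the six bonds change? How high is each barrier from the common reactant? Do the two products differ in energy?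

We take the bonds at the saddle points, and we fix our measure: bond orders are Wiberg bond orders in the IAO basis, at B3LYP-D3(BJ)/def2-SVP. On where the saddle point lies along the way, the transition state is central in both paths. For the chair ring, at the chair transition state, C4-C3 is less advanced than O8-C6. For the boat ring, O8-C6 is further along than C4-C3 at the boat transition state. Setting the shares of change side by side, the two paths are about the same in the mean share of their change in bond order that the two forming and breaking bonds have made, the share of its change in bond order that C4-C3 has made and the share of its change in bond order that O8-C6 has made, all at the transition state.

What is left of the bonding questions is how evenly the six bonds move. The calculation finds that the synchronicity at the chair transition state, 0.67, is larger than that at the boat transition state, 0.59.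

Next come the energies, and we state our convention once: the level is ωB97M-V/def2-TZVP//B3LYP-D3(BJ)/def2-SVP in the gas phase and the energies are given in electronic energy, unless something else is named; a barrier is counted from the reactant at its lowest located minimum. We begin with the two ends of the reaction. Both products are aldehydes with the same atoms joined in the same way, and the reaction energy in electronic energy between the separate, relaxed molecules of the two sides at ωB97M-V/def2-TZVP//B3LYP-D3(BJ)/def2-SVP in the gas phase on the boat path, -13.4 kcal/mol, and that on the chair path, -13.3 kcal/mol, are about the same.

Now the barriers. The reactant is one and the same molecule for both paths, and both barriers are counted from it. In the calculation, from the boat path to the chair path the barrier in electronic energy above the reactant at its lowest located minimum at ωB97M-V/def2-TZVP//B3LYP-D3(BJ)/def2-SVP in the gas phase goes down by 4.3 kcal/mol, from 38.5 kcal/mol to 34.2 kcal/mol. The verdict on the fork is that the chair path is favoured over the boat path, of the paths computed.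

One more thing is worth a corner of the board: what do the barriers look like at the level at which the geometries themselves were optimised? There, the barrier in electronic energy above the reactant at its lowest located minimum at B3LYP-D3(BJ)/def2-SVP in the gas phase on the boat path, 31.5 kcal/mol, is higher than that on the chair path, 28.3 kcal/mol.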